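Read the groups on and next to the reacting atoms straight off this drawing: `C[CH:1](C)[C:3](C)(N)[CH2:4][C:5](N)=O>>C[C:3](N)=[CH2:4].C[CH:1](C)[C:5](N)=O`. The bonds that change in this step: a carbon-carbon bond forms, two carbon-carbon bonds break and a carbon-carbon single bond becomes a double bond; the members of its class, steps that start from one molecule, drawn from two public data sets and recomputed here, share this pattern. Membership goes by the changing bonds and by which of them share an atom, not by what else the molecule bears; the largest member has 10 non-hydrogen atoms.

What do you see at C1? It is a carbon carrying two methyl groups and one hydrogen, the centre of an isopropyl group, and its fourth bond runs to C3. And C3? That carbon has four non-hydrogen neighbours: C1, C4, a methyl group and an amino group. Along the chain comes C4, a methylene carbon with two hydrogens, joined to C3 on one side and to C5 on the other. C5 is the carbonyl carbon of a primary amide: it holds the oxygen and the amide nitrogen beside its bond to C4. The reactant is one neutral open-chain molecule, with no formal charge anywhere on it.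

Now, which bonds change, and between which atoms? C3-C1 breaks and C4-C5 breaks. C1-C5 forms in the same step, and C3-C4 rises to a double bond. At the saddle point, C1, C3, C4 and C5 make up a ring of four atoms. What comes out? You get two molecules: an enamine, in which C3 bears the methyl and amino groups and is doubly bonded to the methylene end C4, and a primary amide whose carbonyl carbon C5 now bears the isopropyl carbon C1.

The two barriers told here count from the minimum at the reactant end of the path; in this class one molecule passes through the saddle point; all at B3LYP-D3(BJ)/def2-SVP in the gas phase, the geometries and harmonic frequencies too. The energy that vibrations keep at absolute zero, the zero-point energy, differs between starting point and saddle point: that difference is added to the electronic barrier. For this step the calculation gives 77.4 kcal/mol in electronic energy and 74.2 kcal/mol with zero-point energy: its correction is -3.2 kcal/mol. 406 of this class's steps give a median correction of -2.8 kcal/mol; their middle four fifths span -3.8 kcal/mol to -2.0 kcal/mol; the step told here lies inside that range. A margin of 1.0 kcal/mol around the electronic barrier less 2.8 kcal/mol took in at least four in five of these steps: keep it for a further step. The rule's answer for this step is 74.6 kcal/mol, the calculated barrier 74.2 kcal/mol; they part by 0.4 kcal/mol: inside the margin. B3LYP-D3(BJ)/def2-SVP puts this step's electronic barrier too low: on the same geometries ωB97M-V/def2-TZVP gives 84.7 kcal/mol.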